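The question is what happens in `C[CH2:5][CH2:8][CH2:2][CH3:6]>>[CH2:6]=[CH2:2].C[CH:5]=[CH2:8].[H][H]` and how far the barrier of this step is corrected. On the left stands pentane, an unbranched chain of five carbons: C6 is a terminal methyl carbon bearing H6 and two other hydrogens, and the methylene carbon C2 stands next to it. C5 is a methylene carbon bearing H5 and one other hydrogen, with the other terminal methyl group on one side and the methylene carbon C8 on the other. C2 and C8 are joined to each other at the middle of the reacting stretch. What changes in this step is this: a hydrogen-hydrogen bond forms, a carbon-carbon bond breaks, two carbon-hydrogen bonds break and two carbon-carbon single bonds become double bonds; the class of this step holds steps that start from one molecule, taken from two public data sets and computed anew, that share one pattern of such changes with it. The class takes in which changing bonds share an atom and leaves out all else in a structure; in size the members go up to 8 non-hydrogen atoms.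

Three bonds break: C6-H6, C5-H5 and C2-C8. H6-H5 forms, and that new bond makes dihydrogen. The carbon chain is parted in two. C6-C2 rises to a double bond, and the two-carbon fragment is ethene, with two hydrogens on each of C6 and C2. C8-C5 rises to a double bond, and the three-carbon fragment is propene, with two hydrogens on C8 and with the methyl group and one hydrogen on C5. At the saddle point H5, H6, C6, C2, C8 and C5 form a ring of six atoms.

In this class one molecule passes through the saddle point; its barriers here are measured from the minimum at the reactant end of the path, at B3LYP-D3(BJ)/def2-SVP, gas phase, on that level's own geometries and harmonic frequencies. A barrier with zero-point energy is the electronic barrier plus the change in the energy that vibrations retain at absolute zero. This step's barrier: 93.5 kcal/mol in electronic energy, 85.7 kcal/mol with zero-point energy; the correction is -7.8 kcal/mol. Among 32 steps of this class the correction runs from -7.8 kcal/mol to -5.8 kcal/mol in four cases of five, with -7.0 kcal/mol as its median; the step told here lies at the lower end of that range. On a further step of the class take 7.0 kcal/mol off the electronic barrier and keep a margin of 1.2 kcal/mol: that held in at least four of five counted steps. On this step the rule predicts 86.5 kcal/mol, the calculation finds 85.7 kcal/mol, 0.8 kcal/mol away, inside the margin.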